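`CO[C:5]([CH:2]=[CH2:1])=[CH2:8].COC(=O)[C:6]#[C:9]C(F)(F)F`

Which bonds change when the two molecules of this step combine, and what stands at the reacting atoms? A methoxy group sits on C5, next to the methylene carbon C8, with an ester group on C6 and a trifluoromethyl group on C9, in the reaction `CO[C:5]([CH:2]=[CH2:1])=[CH2:8].COC(=O)[C:6]#[C:9]C(F)(F)F>>COC(=O)[C:6]1=[C:9](C(F)(F)F)[CH2:1][CH:2]=[C:5](OC)[CH2:8]1`. As drawn, from left to right, this step is a Diels-Alder reaction with an alkyne as the dienophile. Turning an acyl group about its bond to the alkyne carbon can give more than one saddle point, and only one of them is given here, so its barrier is not shown to be the lowest; in a check of twelve reactions of ester and ketone alkynes (b3lyp-d3bj with def2-svp, three starts each, one group turned) two or three were found, the next about as high as the lowest on ten.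

The diene is `[CH2:1]=[CH:2][C:5](=[CH2:8])OC`, an open chain of four carbons in the sequence C1, C2, C5, C8. Its double bonds are C1-C2 and C5-C8, and the single bond C2-C5 joins them. Both ends of the chain, C1 and C8, are methylene carbons, and the inner carbon C2 carries a hydrogen. The dienophile is `COC(=O)[C:6]#[C:9]C(F)(F)F`, a methyl ester whose triple bond C9-C6 links the carbon bearing the trifluoromethyl group to the carbon bearing the ester group. The product is `COC(=O)[C:6]1=[C:9](C(F)(F)F)[CH2:1][CH:2]=[C:5](OC)[CH2:8]1`, a single molecule built on a six-membered carbon ring. Two bonds form and none breaks. The new bond C1-C9 joins the methylene end beside C2 to the carbon with the trifluoromethyl group. The new bond C8-C6 joins the methylene end beside the methoxy-bearing C5 to the carbon with the ester group. C1-C2 drops to a single bond. C5-C8 drops to a single bond as well. C2-C5 rises to a double bond. C9-C6 drops from a triple bond to a double bond.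

The two levels differ in how the energy is computed, not in the structures: the geometries are those of B3LYP-D3(BJ)/def2-SVP; reaction energies are differences between the separate, relaxed molecules of the two sides; electronic energies in the gas phase are used throughout. This step's reaction energy reads -74.8 kcal/mol at B3LYP-D3(BJ)/def2-SVP and -65.6 kcal/mol at B3LYP-D3(BJ)/def2-TZVP: a shift of +9.2 kcal/mol. In this class, with 393 steps counted, shifts run from +5.3 kcal/mol to +9.3 kcal/mol in eight cases of ten, with a median of +7.1 kcal/mol; among those counted, this step lies inside that span. With a further step of this class in hand, add 7.1 kcal/mol to its reaction energy at B3LYP-D3(BJ)/def2-SVP to estimate the one at B3LYP-D3(BJ)/def2-TZVP, give or take 2.2 kcal/mol, that span's farthest reach from its median; it is the shift's spread that the margin measures: how near either level comes to the true value is another matter. Worked on this step, -74.8 kcal/mol plus 7.1 kcal/mol makes -67.7 kcal/mol; the calculation at B3LYP-D3(BJ)/def2-TZVP has -65.6 kcal/mol; the difference, 2.1 kcal/mol, is inside the margin; if the 7.1 kcal/mol is left out, the gap comes to 9.2 kcal/mol.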